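Student: How high is the barrier when the azide adds across the allyl ether's double bond, and what does the transition state look like?

Tutor: Let us begin where somebody with only the drawings began. The forecaster thought of a thermal cycloaddition of a three-nitrogen unit across a terminal alkene. It reasoned that such additions to a plain alkene should be sluggish. The forecaster argued that the nitro group on the aryl ring should help the nitrogen partner to accept electrons, but that the ether-bearing alkene would be only a weak giver. The barrier was therefore expected to stand above that of the livelier dipoles. As to the two new bonds, the forecaster mistook the terminal nitrogen for the more nucleophilic end (which in an azide is the substituted nitrogen), and it thought the terminal carbon to be the more open and more electrophilic end of the alkene. The contact between these two ends should therefore be the shorter one at the saddle point, while the contact between the aryl-bearing nitrogen and the substituted carbon should be the longer one. The forecaster reasoned that both contacts would still be stretched beyond their final values, yet that both molecules would already be bent. The transition state was accordingly expected to be central.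

Now the structures themselves, with names for the atoms. In what follows, partner A is `[N-:6]=[N+:2]=[N:5]c1ccc([N+](=O)[O-])cc1`, which bears N2, N5 and N6, and partner B is `[CH2:7]=[CH:1]COC`, which bears C1 and C7. N5 carries the nitrophenyl ring, N2 is the middle nitrogen and N6 is the free end of the chain. C1 carries the methoxymethyl group and C7 is the methylene end. Two bonds form: N5-C1 closes at the substituted carbon and N6-C7 closes at the methylene carbon. The product as drawn holds a ring of five atoms, with three nitrogens and two carbons in it. C1-C7 and N2-N5 drop to single bonds in the drawing. The drawn double bond of the product lies between N2 and N6. Along the computed path the path has a single stage.

Geometry comes next. At the aryl-bearing nitrogen the optimised saddle point shows an N5-C1 distance of 2.22 Å at the transition state. On that contact, the forecast of 2.38 Å for N5-C1 was 0.16 Å too long. The other contact comes out with an N6-C7 distance of 2.07 Å. The forecast of 2.15 Å for N6-C7 was 0.08 Å too long, which counts as a hit. For scale, the finished ring has an N5-C1 distance of 1.47 Å at the product end of the path and an N6-C7 distance of 1.48 Å.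

Lengths say where the atoms are; how much bonding there is needs another measure. A word on terms: by bond order is meant the Wiberg bond order in the IAO basis, by charge the IAO charge, at B3LYP-D3(BJ)/def2-SVP. On that scale N5-C1 stands at 30% of its change in bond order at the transition state, and N6-C7 stands at 40% of its change in bond order. The calculation also finds that on average the two forming bonds stand at 35% of their change in bond order. Concerning the place of the saddle point along the path, the blind forecast that the transition state would be central does not hold: the saddle point is early.

Your question about the height remains. For every energy here, the level is PBE0-D3(BJ)/def2-TZVP//B3LYP-D3(BJ)/def2-SVP in the gas phase and the energies are given in electronic energy, unless something else is named; a barrier is counted from the separated molecules. It helps to take the climb apart into what each molecule pays to reach its shape at the saddle point and what the two get back from each other. In that analysis the 22.6 kcal/mol of electronic energy to distort partner A, the 8.2 kcal/mol of electronic energy to distort partner B and the electronic interaction energy of -21.3 kcal/mol between them add up to the barrier of 9.5 kcal/mol in electronic energy above the separated molecules at B3LYP-D3(BJ)/def2-SVP in the gas phase. The ring closure ends with a reaction energy in electronic energy between the separate, relaxed molecules of the two sides at PBE0-D3(BJ)/def2-TZVP//B3LYP-D3(BJ)/def2-SVP in the gas phase that comes to -33.6 kcal/mol. With the energy refined on the same geometry, the approach of the two molecules meets a 13.2 kcal/mol barrier in electronic energy above the separated molecules at PBE0-D3(BJ)/def2-TZVP//B3LYP-D3(BJ)/def2-SVP in the gas phase. Against this number, the blind forecast of 22.0 kcal/mol for the barrier in electronic energy above the separated molecules at PBE0-D3(BJ)/def2-TZVP//B3LYP-D3(BJ)/def2-SVP in the gas phase was 8.8 kcal/mol too high.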